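The forecaster saw the structures and the bonds that change, and it saw no number from the calculation. The reaction as drawn is `C/[N+:1]([CH2-:6])=[CH:3]\C.C[C:4]#[C:9]c1ccccn1>>C[N:1]1[CH2:6][C:4](C)=[C:9](c2ccccn2)[C@@H:3]1C`.

The step drawn here, read from left to right, is a 1,3-dipolar cycloaddition of an azomethine ylide to an alkyne.

Partner A is `[CH2-:6]/[N+:1](C)=[CH:3]/C`, which bears N1, C3 and C6, and partner B is `C[C:4]#[C:9]c1ccccn1`, which bears C4 and C9. In the drawing N1 carries a methyl group, C3 carries a methyl group and a hydrogen, and C6 is a methylene end. C4 carries a methyl group, and C9 carries the pyridine ring. Two new bonds form, C3-C9 and C6-C4, and a ring of five atoms closes through N1.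

How high should the barrier be? The forecaster reasoned that partner A was strongly electron-rich because it carried only methyl groups. It judged partner B only mildly activated. The pyridine ring on C9 was thought to pull electron density. The forecaster expected a quick reaction and guessed a figure for the barrier from that pairing.

Which forming bond should be the shorter at the transition state? The forecaster reasoned that C6 was the unsubstituted and most nucleophilic end of partner A. It reasoned that attack of C6 on C4 would place negative charge on C9 next to the pyridine ring. C6-C4 should then be the shorter bond at the transition state, and C3-C9 should be the longer one. The forecaster guessed a length for each.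

Where along the path should the transition state lie? The forecaster judged the step strongly exothermic because two new ring bonds would form. It expected an early transition state with both forming bonds still long.

The height of the climb comes next, and it needs a convention. Unless something else is named, barriers are counted from the complex of the two partners and given in enthalpy, in the gas phase, at M06-2X/def2-TZVP//B3LYP-D3(BJ)/def2-SVP. The path has a single stage. The step as a whole comes to a reaction energy of -71.5 kcal/mol at M06-2X/def2-TZVP//B3LYP-D3(BJ)/def2-SVP in the gas phase, in enthalpy, between the minima at the two ends of the path. For the climb itself the calculation gives a 2.2 kcal/mol barrier at M06-2X/def2-TZVP//B3LYP-D3(BJ)/def2-SVP in the gas phase, in enthalpy, above the complex of the two partners. The blind forecast of 11.5 kcal/mol for the barrier in enthalpy above the complex of the two partners at M06-2X/def2-TZVP//B3LYP-D3(BJ)/def2-SVP in the gas phase turned out 9.3 kcal/mol too high.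

How long are the forming bonds at the saddle point? The optimised structure carries a single imaginary frequency of 185i cm-1 and C3-C9 measuring 2.78 Å at the transition state. The forecast of 2.45 Å for C3-C9 turned out 0.33 Å too short. The ring's other new bond comes in as C6-C4 measuring 2.46 Å. The forecast of 2.22 Å for C6-C4 turned out 0.24 Å too short. The finished ring has C3-C9 measuring 1.54 Å at the product end of the path and C6-C4 measuring 1.52 Å.

Charge and bond order need a definition before they are used. Charges are IAO charges and bond orders are Wiberg bond orders in the IAO basis, at B3LYP-D3(BJ)/def2-SVP. Which way does charge run between the partners? The gap from the HOMO of partner B to the LUMO of partner A at B3LYP-D3(BJ)/def2-SVP, 6.7 eV, is larger than the gap from the HOMO of partner A to the LUMO of partner B at B3LYP-D3(BJ)/def2-SVP, 2.7 eV. Partner A has given up 0.20 e of charge at the transition state, and partner B has taken up 0.20 e of charge at the transition state.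

What does the change of shape cost each partner? The electronic distortion energy of partner A at B3LYP-D3(BJ)/def2-SVP in the gas phase, 2.9 kcal/mol, is smaller than that of partner B, 4.7 kcal/mol. Opposite it stands an electronic interaction energy of -16.3 kcal/mol between the two distorted partners at the transition state at B3LYP-D3(BJ)/def2-SVP in the gas phase.

How far have the two forming bonds come at the saddle point? The structure holds C3-C9 with a bond order of 0.10 at the transition state and C6-C4 with a bond order of 0.20. On average the two forming bonds stand at 13% of their change in bond order. The blind forecast that the transition state would be early holds: this is an early transition state.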